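How high is the barrier to this hydrogen shift at palladium? The drawing sets the terms: `[Pd:5]([C@H:6]([CH2:3]c1c(N2CCNCC2)cc2c(c1)c(c(C(=O)O)c1n2CS1)=O)C(OC)=O)([Cl:2])<-[P:1](C)(C)C>>[PdH:5]<-1(<-[P:1](C)(C)C)([Cl:2])<-[CH:6](C(OC)=O)=[CH:3]1c1c(cc2n3CSc3c(c(=O)c2c1)C(=O)O)N1CCNCC1`

The change drawn is a beta-hydride elimination at palladium. C6 carries a methyl ester, and C3 carries a fused aromatic ring system bearing a piperazine ring, a ketone and a carboxylic acid. In the drawing Pd5-H3 forms while C3-H3 breaks; C3 joins Pd5 as part of the bound alkene. The ligands of Pd5 at the start include trimethylphosphine and chloride. The drawing omits it, but at the start H3 and C3 are already held by Pd5, an agostic contact. Structures and energies stem from a neural network potential named OrbMol v2.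

Given the structures, the kind of step and a remark on the starting form, and no number, the forecaster reasoned that the agostic contact opposite chloride had already paid for much of the approach, leaving only the hydrogen shift to complete, and took this as a sign of a small barrier. The forecaster judged that chloride, a weak partner opposite the forming hydride, would not compete with it, and that the phosphine opposite C6 would loosen the Pd5-C6 bond and help that carbon slip towards a side-on hold. The ester on C6 was thought to make the metal more electrophilic and to strengthen the agostic hold at the start, while the aryl group on C3 was thought to weaken C3-H3 and to carry positive character at the saddle point, though the ortho amine ring might twist it. Finding that these effects roughly cancelled, the forecaster committed to a single figure for the barrier. The product, a hydrido-alkene with an electron-poor alkene, was placed near or somewhat above the start, which suggested a moderately late saddle point. There the forecaster pictured Pd5-H3 nearly formed, a little longer than a finished hydride bond, and C3-H3 well stretched.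

OrbMol v2 approximates ωB97M-V/def2-TZVPD; a small network taught at this level on like steps corrected the electronic energies. Zero-point energy is left out of the electronic energies, while a hydrogen moves in this step. Barriers start from the first minimum, in gas-phase electronic energy, where nothing else is named. This step has a 2.3 kcal/mol barrier in electronic energy. The barrier is that of one starting conformer. For the barrier in electronic energy the forecast was 6.0 kcal/mol, 3.7 kcal/mol too high. The end minus the start is -0.7 kcal/mol in electronic energy, too little to call one the lower. One barrier of the step, forward or back, is near the error of the method. Thermal terms come from the uncorrected potential. Those terms yield a free energy barrier of 1.4 kcal/mol at 298 K and one atmosphere (low modes treated after Grimme). The free energy of the step at 298 K comes to -1.2 kcal/mol.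

C3-H3 moves from 1.24 Å before the step to 1.67 Å in the transition state. The guess for C3-H3 in the transition structure, 1.50 Å, turned out 0.17 Å too short. Pd5-H3 moves from 1.56 Å in the transition structure to 1.54 Å after the step. For Pd5-H3 at the transition state the forecast was 1.59 Å, 0.03 Å too long. Before the step Pd5-C3 is 2.26 Å, at the saddle point 2.25 Å. Pd5-C6 passes from 2.05 Å before the step to 2.14 Å at the saddle point and to 2.26 Å after the step. C6-C3 runs from 1.47 Å before the step to 1.41 Å at the saddle point and to 1.36 Å after the step. Pd5-P1 passes from 2.32 Å through 2.28 Å in the transition structure to 2.23 Å. Pd5-Cl2 is 2.36 Å at the transition state, against 2.31 Å before the step and 2.40 Å after the step. The angle P1-Pd5-H3 runs from 90° in the transition state to 82° after the step. At the start C6 stands across Pd5 from P1, at the end the former H3 from Cl2; forms with the ligands rearranged were not computed. At the end the two groups on the bound alkene stand on opposite sides of the double bond.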